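`CC(C)=CC[C@H](O)[C@H](C)CCC[C@]1(C)OC[C:9]2CC[C@H]1O2.COC(=O)[CH:2]=[CH2:1]`

Student: What actually happens when this ring radical meets methyl acrylate?

Tutor: How close do C9 and C1 stand at the transition state, and what does it cost to reach it? Begin with the drawing: `CC(C)=CC[C@H](O)[C@H](C)CCC[C@]1(C)OC[C:9]2CC[C@H]1O2.COC(=O)[CH:2]=[CH2:1]>>COC(=O)[CH:2][CH2:1][C@@:9]12CC[C@@H](O1)[C@](C)(CCC[C@@H](C)[C@@H](O)CC=C(C)C)OC2`

The drawing shows an addition of a carbon radical to an alkene that bears an acceptor group.

Take the atoms one at a time. In the substrate, C9 is the radical carbon; it carries no hydrogen and is bonded to a ring oxygen and two methylene carbons. In the methyl acrylate, C1 is the terminal methylene carbon of the alkene, and C2 carries one hydrogen and the ester group. On the right of the drawing, C9 and C1 are joined, and the unpaired electron sits on C2, next to the ester group. One bond forms, C9-C1, and C1-C2 becomes single. The hydroxyl group and the other alkene in the side chain stand unchanged on both sides.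

Two questions stay open from the drawing alone. How long is the forming bond at the saddle point? And how much has the alkene bond stretched there?

The transition state has C9-C1 measuring 2.44 Å in the transition structure, next to a C1-C2 distance of 1.34 Å at the saddle point. For comparison, the alkene bond shows C1-C2 measuring 1.32 Å at the reactant end and a C1-C2 distance of 1.48 Å at the product end. The new bond shows C9-C1 measuring 1.53 Å at the path's product end.

Now the energy, and a word on where it comes from. For everything below, gas-phase electronic energy is meant, counted from the complex of the two partners. The origin of both geometries and energies is the neural network potential OrbMol v2. How high is the climb? It comes out as a 1.9 kcal/mol barrier. And where does the step finish? The calculation puts it at a reaction energy of -35.9 kcal/mol between the two end minima. One arrangement and conformer of the partners was followed, and a lower one may exist. The potential approximates ωB97M-V in def2-TZVPD.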